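`CO[C@H:6]1[CH:9]=[C:3](C=O)[C:2]1=O>>CO/[CH:6]=[CH:9]\[C:3](C=O)=[C:2]=O`

`CO[C@@H:6]1[CH:9]=[C:3](c2ccoc2)[C:2]1=O>>CO/[CH:6]=[CH:9]\[C:3](c1ccoc1)=[C:2]=O`

Each of the two reactions drawn here, read from left to right, is an electrocyclic ring opening of a cyclobutenone to a vinylketene.

The formyl member and the 3-furyl member share the same four-membered carbon ring, made of C2, C3, C9 and C6. C2 is the ketone carbon, with a double-bonded oxygen. C3 and C9 carry the ring double bond. C6 is the one saturated ring carbon, and it bears a methoxy group and a hydrogen. In both reactions the ring opens as C2-C6 breaks, and no new bond forms between separate atoms. C2-C3 rises to a double bond, C9-C6 rises to a double bond, and C3-C9 drops to a single bond.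

The one group that changes stands on C3. In the formyl member it is a formyl group, a carbon bearing a hydrogen and a double-bonded oxygen. In the 3-furyl member it is a furan ring, five-membered with one oxygen, attached through a ring carbon. C3 itself neither gains nor loses a bonded neighbour, and it stands next to C2, one end of the breaking bond. Each product is an open-chain ketene: C2 is double-bonded to both its oxygen and C3, and C3 keeps its group and carries the C9-C6 vinyl arm, with the methoxy group on C6.

No structure is optimised anew in the solvent model: the geometries are the gas-phase ones; at 1.0 kcal/mol or less a gap counts as too close to call; for either member a barrier is the height above the reactant at its lowest located minimum; the kind of energy and the level stay the same throughout: electronic energy, at B3LYP-D3(BJ)/def2-SVP.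

In the gas phase one finds a barrier of 28.5 kcal/mol for the formyl member and of 33.6 kcal/mol for the 3-furyl member; the formyl member's is the lower by 5.1 kcal/mol.

The formyl member comes to a barrier of 28.4 kcal/mol in a conductor-like polarizable continuum model of acetonitrile, the 3-furyl member to one of 33.8 kcal/mol; between the two lies a gap of 5.4 kcal/mol, the formyl member being the lower.

Between the gas phase and the conductor-like model of acetonitrile the two barriers move by -0.1 kcal/mol (the formyl member) and +0.2 kcal/mol (the 3-furyl member); the gap between the two, counted as the 3-furyl member's barrier less the formyl member's, changes from +5.1 kcal/mol to +5.4 kcal/mol, by 0.3 kcal/mol.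

With 350 pairs of 307 reactions of this class counted, the same change of medium moves a barrier by 1.4 kcal/mol in the median and a pair's gap by 0.4 kcal/mol, sizes without sign; eight of ten gaps move by 0.7 kcal/mol or less; 237 of the pairs have a gap that is called in the gas phase: in the conductor-like model of acetonitrile the order is kept in 213 of these, turned round in none and too close to call in 24; this pair is among those counted.

For a further pair of this class, the gap in the gas phase carries over to the conductor-like model of acetonitrile as it is, within 0.7 kcal/mol in eight cases of ten; a single barrier is another matter: its median move, 1.4 kcal/mol, is at least twice the gap's, 0.4 kcal/mol; what is counted is how the change of medium carries through a pair, not the error of the continuum model.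

This pair's own move of the gap, 0.3 kcal/mol, lies within the 0.7 kcal/mol of eight in ten; and the order stands: the lower barrier is the formyl member's in the gas phase and in the conductor-like model of acetonitrile.

How often such an estimate holds was counted on some computed cases of the class; for further cases it may hold less often.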